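How far along its path does the saddle point of this step lie, and where does that place the step among the others of its class?

The groups at the reacting atoms can be read off the reaction as drawn, `CO[C:9]1=[CH:4][C@H:7](C(C)C)[C:6]1=O>>CO[C:9](/[CH:4]=[CH:7]/C(C)C)=[C:6]=O`. The reactant is a four-membered ring of C9, C4, C7 and C6. C9 carries a methoxy group through its oxygen and is joined by the ring double bond to C4, which bears one hydrogen and no other group. C7 bears one hydrogen and an isopropyl group, and it is the one stereocentre of the reactant. C6 is the carbonyl carbon: it bears the ketone oxygen, and its two ring neighbours are C7 and C9. The carbonyl carbon therefore has the methoxy-bearing carbon on one side and the isopropyl-bearing carbon on the other, while C4 stands between those two substituted carbons on the opposite side of the ring.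

As drawn, from left to right, this step is an electrocyclic ring opening of a cyclobutenone to a vinylketene.

One bond breaks in this step: C6-C7, the ring bond between the carbonyl carbon and the isopropyl-bearing carbon. Three other bonds change order, and the drawn structures show each of these changes. C6-C9 rises to a double bond. C4-C7 rises to a double bond. C9-C4 drops to a single bond. The product holds no ring: it is an open chain of the four former ring carbons, with C7 at one end and C6 at the other. C6 is now the central carbon of the ketene unit, doubly bonded to C9 on one side and to its oxygen on the other. The methoxy group stays on C9, which is thus the substituted carbon of the ketene, and C9 is joined through its single bond to C4. The isopropyl group stays on C7, and the stereocentre of the reactant is gone, as C7 is now an alkene carbon. C4 and C7 each keep their one hydrogen. The C4-C7 double bond is drawn trans, with C9 on C4 and the isopropyl group on C7 on opposite sides.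

Counted from the minimum at the reactant end of the path, the energies are electronic, at B3LYP-D3(BJ)/def2-SVP in the gas phase; how far a bond has come is measured by the share made of its change in Wiberg bond order from end to end of the path. This step's barrier is 30.4 kcal/mol and its reaction energy +12.9 kcal/mol. At the saddle point C6-C7 measures 2.19 Å (bond order 0.39). The 632 steps of its class, computed alike, have a median of 59% for how far the breaking bond has come at the saddle point, and eight of ten lie between 56% and 63%; here it is 61%: this step lies inside that span. Up to a reaction energy of -1.5 kcal/mol, their median, these steps make up the half with the lower reaction energies, with saddle points at a median of 58%; the other half at 60%: in this class the bonds have come less far at the saddle points of the steps with the lower reaction energies; this step is of the half with the higher reaction energies. Three classes computed alike, in the order of their median reaction energies, each with that median and with the median of how far the bonds have come at its saddle points: a Curtius rearrangement, 165 steps: -47.7 kcal/mol, 35%; a six-electron ring closure of a dienylketene to a cyclohexa-2,4-dienone, 94 steps: -28.2 kcal/mol, 28%; this step's class, 632 steps: -1.5 kcal/mol, 59%. On a next step of this step's class allow for 4 points to either side of the class's median: eight of ten or more of its steps lie within that; less far the lower that next step's reaction energy. At the more reliable ωB97M-V/def2-TZVP the median reaction energy for the Curtius rearrangement would be about -56 kcal/mol in place of -47.7 kcal/mol.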